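`FC(F)(F)c1c([CH2:8][N:7]2[CH2:1][CH2:5][CH:6]([c:9]3c(Cl)ccc[cH:3]3)[CH2:2][CH2:4]2)ccn2c(CC3CC3)nnc12`

I start with the ring that moves: C4-C2-C6-C5-C1-N7. `FC(F)(F)c1c([CH2:8][N:7]2[CH2:1][CH2:5][CH:6]([c:9]3c(Cl)ccc[cH:3]3)[CH2:2][CH2:4]2)ccn2c(CC3CC3)nnc12` I read N7 at one end of that ring and C6 at the other. N7 carries C8, a methylene bridge to a fused heteroaromatic unit with a trifluoromethyl group. C6 carries C9, part of a chlorophenyl ring. The motion is a piperidine ring leaving its chair. The chair is the one in which C9 on C6 is equatorial and C8 on N7 is equatorial. The two minima are a chair and a twist-boat. I want numbers to hold against my reading. The source of energies and geometries is OrbMol v2, a neural network potential.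

The forecaster took the starting chair as the relaxed reference, with both large groups lying out of each other's way. It reasoned that leaving this chair meant turning the ring's torsions through a crest where several ring bonds stood almost eclipsed, and it took a plain carbon ring as its yardstick. It thought the nitrogen at N7 softened that crest a little, as it carried no axial hydrogen and could flatten or invert somewhat. It saw the substituents pushing the other way only weakly, as both could stay pseudo-equatorial in the twist-boat, away from any flagpole contact. It gave the ortho chlorine of the aryl ring a small extra cost, as that atom held the ring in place while C2 and C5 moved, and it let the fused unit ride along on C8. It concluded that the values stayed near those of the parent ring, with any gain from dispersion minor.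

Now I take up the calculation. The potential stands in for ωB97M-V/def2-TZVPD. I fix my scale first. Counting starts at the first minimum, in gas-phase electronic energy. I find a climb of 10.7 kcal/mol to the saddle point. The path began from one starting conformer. The guess of 10.4 kcal/mol for the barrier proved 0.3 kcal/mol too low. The end lies 5.9 kcal/mol above the start. On end minus start the forecaster named 5.6 kcal/mol, which is 0.3 kcal/mol too low. I also read a barrier of 4.8 kcal/mol for the way back.

Then I turn from energy to shape. The total of the bond angles around N7 reads 332° at the top of the barrier, against about 335° in the chair and about 335° in the twist-boat. In the chair the total pucker of the ring is 0.58 Å, at the top of the barrier 0.59 Å, in the twist-boat 0.76 Å. C6-C9 turns as well on the way. My account ends here. The other chair lies beyond this step and was not calculated.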